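`CC[CH:9]=[N+:6]=[N-:5].c1cc(C[C:4]#[CH:1])co1>>CC[C@@H:9]1[N:6]=[N:5][CH:1]=[C:4]1Cc1ccoc1`

`[CH2:9]=[N+:6]=[N-:5].c1cc(C[C:4]#[CH:1])co1>>c1cc(C[C:4]2=[CH:1][N:5]=[N:6][CH2:9]2)co1`

The two reactions shown share their class: either one, taken from left to right as drawn, is a 1,3-dipolar cycloaddition of a diazo compound to an alkyne.

Both the ethyl member and the hydrogen member have the same alkyne on the left-hand side: a furan ring joined through a methylene link to C4, with C4 triple-bonded to C1, the alkyne end that carries a hydrogen. Beside it stands a diazo compound in each case, with the chain C9, N6, N5; N6 bears the plus charge and N5 the minus charge. The right-hand side of each reaction is a single molecule with a five-membered ring, running C9, N6, N5, C1, C4 and closing back on C9. Two bonds form, the same in both reactions: C9-C4 and N5-C1. No pair of atoms bonded on the left comes apart. C4-C1 drops to a double bond, C9-N6 drops to a single bond, and the formal charges on N6 and N5 are gone. The one group that changes stands directly on C9, an atom whose bonds change: the ethyl member has an ethyl group there on both sides, the hydrogen member a hydrogen. In the hydrogen member's product C9 is a ring methylene; in the ethyl member's product it is a ring carbon with one hydrogen and the ethyl group, a stereocentre as drawn.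

Structures are not part of the comparison: reactants and products are the gas-phase ones in both media; the reaction energies compared are electronic ones, from the single level B3LYP-D3(BJ)/def2-SVP; reaction energies are ranked with their signs, the more negative being the lower, and not ranked at 1.0 kcal/mol or less apart; for both members the reaction energy is taken between the separate, relaxed molecules of the two sides, right-hand side less left-hand side.

Taken in the gas phase, the reaction energy is -58.6 kcal/mol in the ethyl member's case and -55.7 kcal/mol in the hydrogen member's; the two differ by 2.9 kcal/mol, with the ethyl member the lower.

The ethyl member has a reaction energy of -59.8 kcal/mol in a conductor-like polarizable continuum model of acetonitrile, the hydrogen member one of -57.2 kcal/mol; the difference comes to 2.6 kcal/mol, and the lower value belongs to the ethyl member.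

The difference, the hydrogen member's reaction energy less the ethyl member's, is itself a reaction energy: that of a formal exchange, the hydrogen member's reaction run forwards and the ethyl member's run backwards.

Between the gas phase and the conductor-like model of acetonitrile the shifts in reaction energy are -1.2 kcal/mol for the ethyl member, -1.5 kcal/mol for the hydrogen member; the difference was +2.9 kcal/mol and becomes +2.6 kcal/mol: a change of 0.3 kcal/mol.

For 329 pairs from 315 reactions of the class, the median sizes are 1.0 kcal/mol for the shift of a reaction energy and 0.6 kcal/mol for the change of a difference; in eight pairs out of ten the change stays at 1.6 kcal/mol or less; a lower member can be named in the gas phase in 261 pairs: in the conductor-like model of acetonitrile the same member is lower in 227, the other in none, and the call is too close in 34; this pair was itself counted.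

In the case of one more pair from this class, the difference in the gas phase is kept as the estimate in the conductor-like model of acetonitrile, with 1.6 kcal/mol either way covering eight cases out of ten; of the 261 ranked pairs the ranking survives in 227; one reaction energy alone shifts by 1.0 kcal/mol in the median, more than the 0.6 kcal/mol of a difference but short of double; whether the continuum model is right in itself, these counts do not say.

In this pair the difference changes by 0.3 kcal/mol, within the rule's 1.6 kcal/mol; the ethyl member stays the lower member, in the gas phase and in the conductor-like model of acetonitrile.

How often such an estimate holds was counted on some computed cases of the class; for further cases it may hold less often.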